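Notes to self on the amidine in `CC/[N:6]=[C:4](\C)[N:8](COC)[C:5](C)=O>>CC[N:6](/[C:4](C)=[N:8]/COC)[C:5](C)=O`. Left side first. N8 carries three things: the methoxymethyl group, the acetyl group through its carbonyl carbon C5, and the amidine carbon C4. C4 bears a methyl group and is double-bonded to N6, and N6 bears an ethyl group. On the right side the acetyl group sits on N6, next to the ethyl group, and N8 keeps the methoxymethyl group and C4.

The step drawn here, read from left to right, is a 1,3-shift of an acyl group between the two nitrogens of an amidine.

The drawing gives the bond changes directly. C5-N6 forms and C5-N8 breaks. N8-C4 rises to a double bond and C4-N6 drops to a single bond.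

Now the open questions. How high is the saddle point between the two ends? How many numbers can that one saddle point carry, and which way does each correction go? Where does the step finish relative to its start?

Energies are given in electronic energy at ωB97M-V/def2-TZVP//B3LYP-D3(BJ)/def2-SVP in the gas phase, unless something else is named, and a barrier is counted from the reactant at its lowest located minimum. In the calculation the step has a barrier of 33.3 kcal/mol in electronic energy above the reactant at its lowest located minimum at ωB97M-V/def2-TZVP//B3LYP-D3(BJ)/def2-SVP in the gas phase. That bare number is the starting point for the kinds of energy that come next.

Zero-point energy is the vibrational energy that a molecule keeps even in its lowest vibrational state. With that term included, the step has a barrier of 31.5 kcal/mol in electronic energy with zero-point energy above the reactant at its lowest located minimum at ωB97M-V/def2-TZVP//B3LYP-D3(BJ)/def2-SVP in the gas phase. As a correction on its own, going from electronic energy to electronic energy with zero-point energy at B3LYP-D3(BJ)/def2-SVP in the gas phase lowers the barrier, counted from the reactant at its lowest located minimum, by 1.8 kcal/mol.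

Enthalpy is the next kind along. Here the step has a barrier of 31.6 kcal/mol in enthalpy above the reactant at its lowest located minimum at ωB97M-V/def2-TZVP//B3LYP-D3(BJ)/def2-SVP in the gas phase. Seen as a shift, going from electronic energy to enthalpy at B3LYP-D3(BJ)/def2-SVP in the gas phase lowers the barrier, counted from the reactant at its lowest located minimum, by 1.7 kcal/mol.

Then free energy, with every mode treated as harmonic. The computed step has a barrier of 30.8 kcal/mol in free energy (harmonic, 1 atm) above the reactant at its lowest located minimum at ωB97M-V/def2-TZVP//B3LYP-D3(BJ)/def2-SVP in the gas phase. Seen as a shift, going from electronic energy to free energy (harmonic, 1 atm) at B3LYP-D3(BJ)/def2-SVP in the gas phase lowers the barrier, counted from the reactant at its lowest located minimum, by 2.5 kcal/mol. Changing the standard state is the next thing to try, and the step has a barrier of 30.8 kcal/mol in free energy (harmonic, 1 M) above the reactant at its lowest located minimum at ωB97M-V/def2-TZVP//B3LYP-D3(BJ)/def2-SVP in the gas phase.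

Now the low modes get their own treatment. The step has a barrier of 31.2 kcal/mol in free energy (low modes after Grimme, 1 atm) above the reactant at its lowest located minimum at ωB97M-V/def2-TZVP//B3LYP-D3(BJ)/def2-SVP in the gas phase. Changing the standard state here as well, the step has a barrier of 31.2 kcal/mol in free energy (low modes after Grimme, 1 M) above the reactant at its lowest located minimum at ωB97M-V/def2-TZVP//B3LYP-D3(BJ)/def2-SVP in the gas phase.

That leaves where the step leads. The step shows a 1.7 kcal/mol reaction energy in electronic energy between the minima at the two ends of the path at B3LYP-D3(BJ)/def2-SVP in the gas phase. The step shows a 1.3 kcal/mol reaction energy in electronic energy between the minima at the two ends of the path at ωB97M-V/def2-TZVP//B3LYP-D3(BJ)/def2-SVP in the gas phase.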